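The step as drawn is `c1c(cccc1)-c1c(C#CCCO)[c:1]c(OC[CH:8]=[CH2:2])nn1>>[C@@H:8]1([c:1]2c(OC1)nnc(c2C#CCCO)-c1ccccc1)[CH2:2]`. C1 is a ring carbon of a pyridazine and bears the radical. One ring neighbour of C1 carries the allyl ether oxygen, and the other carries the alkyne chain with its terminal hydroxyl group. C8 is the internal alkene carbon of the allyl group, and C2 is its terminal methylene.

Which bonds change? C8-C1 forms, and C2-C8 falls to a single bond. In the product, the radical stands on C2. The reaction is a five-membered ring closure by an aryl radical onto an allyl group.

What should the structures imply for the barrier? The forecaster reasoned that the radical on C1 would be very reactive because the new bond to carbon would be strong. It thought the ring nitrogens would make the radical somewhat more electrophilic and would slightly ease attack on the alkene. The main cost was expected to be reorganisation, since the short tether would have to twist the allyl group toward C1.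

And the forming bond? The forecaster expected an early transition state, so this bond should remain long. It reasoned that the short tether would pull the atoms somewhat closer than in an intermolecular addition.

What does the transition state look like? The computed structure shows C8-C1 at 2.30 Å in the transition state. The forecast of 2.34 Å for C8-C1 proved 0.04 Å too long. The alkene bond appears as C2-C8 measuring 1.32 Å at the start of the path, C2-C8 measuring 1.34 Å at the transition state and C2-C8 measuring 1.48 Å at the product end of the path. In the new bond, the product shows C8-C1 at 1.51 Å at the product end.

How high is the barrier? For the energies, gas-phase electronic energy is meant, counted from the starting minimum. Both energies and geometries are those of OrbMol v2, which is a neural network potential. The calculation arrives at a barrier that comes to 2.4 kcal/mol. The blind guess of 5.5 kcal/mol for the barrier was 3.1 kcal/mol too high. The barrier comes from a single initial conformer.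

Where does the step finish? For the whole step, the computation gives a reaction energy that comes to -33.8 kcal/mol from start to end of the path. The potential stands in for ωB97M-V in def2-TZVPD.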